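`[Au+:5]<-1(<-[C:4](#[C:1]1C)c1cn([C@H]2CSC(CO)(O2)CO)c(nc1[NH2:2])=O)<-[P:3](C(C)C)(C(C)C)C(C)C`

Next to the gold atom Au5 sit P3 and the alkyne carbons C1 and C4. The step is drawn here: `[Au+:5]<-1(<-[C:4](#[C:1]1C)c1cn([C@H]2CSC(CO)(O2)CO)c(nc1[NH2:2])=O)<-[P:3](C(C)C)(C(C)C)C(C)C>>[Au:5](<-[P:3](C(C)C)(C(C)C)C(C)C)[C:4]1=[C:1](C)[NH2+:2]c2nc(=O)n([C@@H]3OC(CO)(SC3)CO)cc12`. In the starting complex Au5 bears triisopropylphosphine. The alkyne carries a methyl group on C1, and C4 is bonded to a six-membered ring whose neighbouring ring carbon holds the amino group N2. The step is the attack of an ortho heteroatom on an aryl alkyne bound to gold. The complex carries a single positive charge overall, with no counterion. Structures and energies come from OrbMol v2 (a neural network potential). In the drawing C1-N2 forms while Au5-C1 breaks. At the finish a new five-membered ring holds C1, C4 and N2, and Au5 sits on C4.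

The forecaster saw the structures, the type of step, the method and a remark on the start, and no number. The forecaster reasoned that the strong phosphine donor made gold a soft pi acid that slipped readily toward C4, leaving C1 as the electrophilic end, with the methyl group helping to carry positive charge while adding some hindrance. The forecaster judged the amino nitrogen N2 a poor nucleophile, its electrons being shared with the electron-poor ring and its carbonyl, and reasoned that attack had to twist the group and give up that sharing. It also judged the five-membered closure endo and reasoned that the rigid ring held N2 at a poor angle, forcing the alkyne to bend strongly before N2 could reach C1; both points, it judged, argued for a substantial barrier. In the product the forecaster credited the strong carbon-gold bond at C4 and the new sigma bond, but weighed against them a charge left on an acidic ammonium nitrogen with nothing nearby to relieve it, along with some strain in the new ring. An uphill step was taken to imply a fairly late saddle point, with the new bond from N2 to C1 well formed but still stretched and gold pulled away from C1 by slippage.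

The geometries come first. Au5-C1 is 2.28 Å at the outset, 2.88 Å at the top and 3.14 Å at the finish. The guess for Au5-C1 at the saddle point, 2.80 Å, turned out 0.08 Å too short. C1-N2 runs from 2.23 Å at the top to 1.53 Å at the finish. The guess for C1-N2 in the transition state, 1.82 Å, ended up 0.41 Å too short. The angle Au5-C4-C1 runs from 73° at the outset to 115° at the top and to 134° at the finish. Au5-C4 is 2.31 Å at the outset, 2.11 Å at the top and 2.07 Å at the finish. C4-C1 passes from 1.23 Å through 1.27 Å at the top to 1.34 Å. Au5-P3 is 2.31 Å at the outset, 2.31 Å at the top and 2.32 Å at the finish. The angle P3-Au5-C4 is 171° both at the top and at the finish.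

OrbMol v2 was fitted to ωB97M-V/def2-TZVPD, and a small network taught at that level on like steps corrected the electronic energies. The energies follow. Barriers are counted from the first minimum, as gas-phase electronic energy, unless said otherwise. The path crosses an activation barrier of 22.3 kcal/mol in electronic energy. The path began from a single starting conformer. The guess of 22.0 kcal/mol for the barrier in electronic energy came out 0.3 kcal/mol too low. The step ends 5.0 kcal/mol above its start in electronic energy. The finish then faces 17.3 kcal/mol in electronic energy for the reverse step. For the end minus the start in electronic energy the guess was 12.0 kcal/mol, 7.0 kcal/mol too high. The electronic energies hold no zero-point energy. Thermal terms were taken from the uncorrected potential. The profile then shows a barrier of 24.3 kcal/mol in free energy (298 K, one atmosphere, low modes treated after Grimme). In free energy at 298 K the end lies at 9.7 kcal/mol against the start.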